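Which bonds have to be made and broken in `C[C:9](N)([NH2:5])[CH:7](C)C[CH:4]=[O:8]>>[H]/[N:5]=[C:9](/C)N.C[CH:7]1C[CH:4]1[OH:8]`? C7-C4 and O8-H5 form, C9-C7 and N5-H5 break. In this step, as in every member of its class, a carbon-carbon bond forms, a hydrogen-oxygen bond forms, a carbon-carbon bond breaks, a hydrogen-nitrogen bond breaks, a carbon-nitrogen single bond becomes a double bond and a carbon-oxygen double bond becomes a single bond; the members are steps that start from one molecule, all from a public data set and recomputed here. Of a structure only the changing bonds, and which of them have an atom in common, decide on membership; 10 non-hydrogen atoms is the largest member's size. What do you start from? You start from a single open-chain molecule, an aldehyde, in which C4 is the aldehyde carbon, doubly bonded to O8 and carrying one hydrogen. A methylene group links C4 to C7. What sits on C7? It bears a methyl group, a hydrogen and C9. And what sits on C9? You find a methyl group, an unlabelled amino group and a second amino group, that of N5, and H5 is one of the two hydrogens on N5. Where does H5 go? It moves from N5 to O8, and at the saddle point the reacting atoms C7, C9, N5, H5, O8 and C4 form a ring of six atoms. What do you get? You get two molecules. `[H]/[N:5]=[C:9](/C)N` is an amidine, in which C9-N5 rises to a double bond and N5 bears one hydrogen. `C[CH:7]1C[CH:4]1[OH:8]` is a cyclopropanol, in which C4-O8 drops to a single bond: C7, C4 and the methylene carbon make a new ring of three carbons, and C4 now bears a hydroxyl group. On geometries from B3LYP-D3(BJ)/def2-SVP throughout: electronic energies in the gas phase, with barriers from the minimum at the reactant end of the path. This step's barrier reads 42.6 kcal/mol at B3LYP-D3(BJ)/def2-SVP and 51.4 kcal/mol at ωB97M-V/def2-TZVP, a move by +8.8 kcal/mol. Of its class 60 steps are computed alike: for them that move has a median of +4.8 kcal/mol, and eight of ten lie between +2.3 kcal/mol and +8.0 kcal/mol: this step lies over the upper end of that span. For a next step of this class computed alike, add the class's median to its barrier at B3LYP-D3(BJ)/def2-SVP and allow 3.2 kcal/mol either way for the barrier at ωB97M-V/def2-TZVP: the sum lay that near in eight of ten or more of the steps counted. This step's own barriers, 42.6 kcal/mol at B3LYP-D3(BJ)/def2-SVP and 51.4 kcal/mol at ωB97M-V/def2-TZVP, differ by 8.8 kcal/mol; adding the median gives 47.4 kcal/mol and leaves 4.0 kcal/mol: outside the allowance. This step is itself among the 60 steps counted.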